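`C1CC([CH2:11]/[CH:2]=[CH:9]\[CH:4]=[CH:5]/[CH:6]=[CH2:8])C1>>C1CC(/[CH:11]=[CH:2]/[CH:9]=[CH:4]\[CH:5]=[CH:6]/[CH3:8])C1`

`FC(F)[CH2:11]/[CH:2]=[CH:9]\[CH:4]=[CH:5]/[CH:6]=[CH2:8]>>FC(F)/[CH:11]=[CH:2]/[CH:9]=[CH:4]\[CH:5]=[CH:6]/[CH3:8]`

Each of the two reactions drawn here, read from left to right, is a [1,7]-sigmatropic hydrogen shift.

The single change between the two structures is the group on C11: the cyclobutyl member carries a four-membered carbon ring there, bonded through one ring carbon, and the difluoromethyl member carries a carbon bearing two fluorine atoms and one hydrogen. The rest of the two reactants is drawn alike. Each is an open-chain triene with seven chain carbons in the sequence C11, C2, C9, C4, C5, C6 and C8, with double bonds at C2-C9, C4-C5 and C6-C8 and a methylene end at C8. C11 is the saturated carbon of this chain and bears H11. In both reactions H11-C11 breaks, and H11-C8 forms at the opposite end of the chain. Along the chain, C11-C2, C9-C4 and C5-C6 each rises to a double bond, while C2-C9, C4-C5 and C6-C8 each drops to a single bond. The varied group stands directly on C11, a reacting atom that loses its bond to H11. The products are again trienes: a methyl group ends each chain at C8, and the cyclobutyl or difluoromethyl group stands on C11, now a doubly bonded carbon.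

Which barrier is the lower is said only for gaps over 1.0 kcal/mol; no structure is optimised anew for either level: the geometries are those of B3LYP-D3(BJ)/def2-SVP; the numbers compared are electronic energies in the gas phase; the two barriers have one kind of zero: the reactant at its lowest located minimum.

The cyclobutyl member comes to a barrier of 23.0 kcal/mol at B3LYP/def2-SVP, the difluoromethyl member to one of 24.6 kcal/mol: the cyclobutyl member has the lower one, by 1.6 kcal/mol.

At B3LYP-D3(BJ)/def2-SVP one finds a barrier of 20.7 kcal/mol for the cyclobutyl member and of 21.8 kcal/mol for the difluoromethyl member; the cyclobutyl member's is the lower by 1.1 kcal/mol.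

The change from B3LYP/def2-SVP to B3LYP-D3(BJ)/def2-SVP moves the cyclobutyl member's barrier by -2.3 kcal/mol and the difluoromethyl member's by -2.8 kcal/mol; the gap between the two, counted as the difluoromethyl member's barrier less the cyclobutyl member's, changes from +1.6 kcal/mol to +1.1 kcal/mol, by 0.5 kcal/mol.

Taking the counted pairs of the class together, 164 pairs of 66 reactions, a barrier's move has a median size of 2.3 kcal/mol, a gap's move one of 0.3 kcal/mol, and eight of ten gaps move by no more than 0.5 kcal/mol; counted over the 94 pairs whose gap is called at B3LYP/def2-SVP: the same order at B3LYP-D3(BJ)/def2-SVP in 88, the other order in 1, too close to call in 5; this pair is one of those counted.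

If a further pair of this class is in question, carry the gap over from B3LYP/def2-SVP to B3LYP-D3(BJ)/def2-SVP unchanged and allow 0.5 kcal/mol, which covers eight cases of ten; against a gap's 0.3 kcal/mol, a barrier's own median move is 2.3 kcal/mol: twice as much or more; the 0.5 kcal/mol comes from the spread of the gaps' moves and holds nothing of the error of either level.

This pair's own move of the gap, 0.5 kcal/mol, lies within the 0.5 kcal/mol of eight in ten; the cyclobutyl member has the lower barrier at B3LYP/def2-SVP and at B3LYP-D3(BJ)/def2-SVP alike: the order holds.

How often such an estimate holds was counted on some computed cases of the class; for further cases it may hold less often.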